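I start at the reactant end of the path, where the two partners stand as drawn. The reaction is `Cc1ccc([C:1]#[N+:5][N-:3]C)cc1.N#CC[N:7]=[CH2:4]>>Cc1ccc([C:1]2=[N:5][N:3](C)[CH2:4][N:7]2CC#N)cc1`. As drawn, from left to right, this step is a 1,3-dipolar cycloaddition of a nitrile imine to an imine.

I read the left partner atom by atom. C1 carries the benzene ring with its methyl group. C1 is joined to N5 by a triple bond. N5 bears a formal plus charge. N3 is joined to N5, bears a formal minus charge and carries a methyl group. Now the right partner. C4 is a methylene end, doubly bonded to N7. N7 carries the cyanomethyl group, and the cyano group stays as drawn on both sides.

Next I count the changes in the drawing. Two bonds form: C1-N7 and N3-C4. C1, N5, N3, C4 and N7 make up a ring of five atoms in `Cc1ccc([C:1]2=[N:5][N:3](C)[CH2:4][N:7]2CC#N)cc1`. N7-C4 drops to a single bond. C1-N5 is drawn triple on the left and double on the right. The formal charges on N5 and N3 are gone on the right. N7 ends with three neighbours: C1, C4 and the methylene carbon of the cyanomethyl group. N3 also has three: N5, C4 and its methyl group. I commit to that reading of the drawing and turn to the calculation.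

I fix the convention for energies: unless the sentence names something else, read every energy as electronic energy at B3LYP-D3(BJ)/def2-SVP in the gas phase and every barrier as measured from the complex of the two partners. I fix one more for the bonds: by bond order is meant the Wiberg bond order in the IAO basis.

I look at the atom pairs C1-N7 and N3-C4: 1% into the stretch of the path in which the bonds change, the electronic energy at B3LYP-D3(BJ)/def2-SVP in the gas phase stands at 5.2 kcal/mol above the complex of the two partners; C1-N7 is 2.68 Å long (bond order 0.05), N3-C4 is 2.59 Å long (0.09).

Where does the transition state lie? 37% of the stretch of the path in which the bonds change lies before the transition state.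

How high does it stand? The calculation gives a barrier of 8.6 kcal/mol in electronic energy above the complex of the two partners at B3LYP-D3(BJ)/def2-SVP in the gas phase. Beside it stands a barrier of 9.4 kcal/mol in electronic energy above the complex of the two partners at ωB97M-V/def2-TZVP//B3LYP-D3(BJ)/def2-SVP in the gas phase.

How far have the forming bonds come at that saddle point? The two forming bonds have made 23% of their change in bond order at the transition state, on average: by that measure (under 40% early, over 60% late) it is early; where it lies on the way, in per cent of the stretch, is another measure.

Which of the two new bonds has come further there? At the transition state, N3-C4 and C1-N7 are about equally far along.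

Do C1-N7 and N3-C4 change together or one after the other? Along the path N3-C4 and C1-N7 change together. Along the path the bonds change in one stage.

Where does each of the two reach its midpoint? C1-N7 is half changed at 59% of the stretch of the path in which the bonds change, and N3-C4 is half changed at 57% of that stretch.

I return to the atoms C1, N7, N3 and C4: 74% into the stretch of the path in which the bonds change, the electronic energy at B3LYP-D3(BJ)/def2-SVP in the gas phase stands at 10.3 kcal/mol below the complex of the two partners; C1-N7 is 1.83 Å long (bond order 0.72), N3-C4 is 1.83 Å long (0.72).

The point at 74% of that stretch is not the path's end: its energy stands 41.6 kcal/mol above the minimum at the product end of the path. The step carries a -51.9 kcal/mol reaction energy in electronic energy between the minima at the two ends of the path at B3LYP-D3(BJ)/def2-SVP in the gas phase.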